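Let me take you through this one from the drawing alone, so keep your eyes on the step: `O=[S@:9]1[O:3][CH2:4][CH:6]=[CH:1][C@@H:7]1c1ccccn1>>O=[S:9]=[O:3].c1ccc(/[CH:7]=[CH:1]\[CH:6]=[CH2:4])nc1`. Which groups sit on the reacting atoms? Start at C7. It carries a pyridine ring, joined through the ring carbon next to the ring nitrogen, and one hydrogen, and it is bonded to S9 and C1. And S9? It carries a doubly bonded oxygen outside the ring and a single bond to O3. Now go to the other end. C4 is a plain methylene, bonded to O3 and C6. Between the two ends, C6 and C1 each carry one hydrogen and share a double bond. Of the four carbons in the ring, C7 alone bears a group other than hydrogen. The drawing also fixes the configuration at both C7 and S9.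

As drawn, from left to right, this step is a retro-hetero-Diels-Alder loss of sulfur dioxide from a sultine to a diene.

Walk round the six-membered ring of the sultine and you pass S9, O3, C4, C6, C1 and C7, and then you are back at S9. Which bonds break? Two bonds break: C7-S9 and C4-O3. These are the two links between the carbon chain and the sulfur unit. Cut both and the ring comes apart into two molecules. What leaves? The sulfur dioxide leaves, made of S9, O3 and the oxygen that S9 already carried. What stays? The four carbons C7, C1, C6 and C4 stay as an open chain, with the pyridine ring still on C7.

How do the bonds inside that chain change as drawn? C7-C1 rises to a double bond. C6-C4 rises to a double bond. C1-C6 drops to a single bond. On the sulfur side, O3-S9 rises to a double bond. Does any bond form between atoms that were apart in the sultine? No, you will find none in the drawing. So what do you read on the right? You read a diene that ends in a methylene at C4 and bears the pyridine ring at C7. The double bond between C7 and C1 is drawn cis, with the pyridine ring and C6 on the same side.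

Counted from the minimum at the reactant end of the path, the energies are electronic, at B3LYP-D3(BJ)/def2-SVP in the gas phase; how far a bond has come is measured by the share made of its change in Wiberg bond order from end to end of the path. 22.9 kcal/mol is the barrier, +9.5 kcal/mol the reaction energy. The saddle point in numbers: C7-S9 2.38 Å (bond order 0.34) and C4-O3 1.93 Å (bond order 0.43). At the saddle point the two breaking bonds have come 58% of their way on the mean; its class, 276 steps computed alike, has a median of 55%, with eight of ten from 53% to 57%: this step lies at the upper edge of that span, within a point of its end. Up to a reaction energy of +7.3 kcal/mol, their median, these steps make up the less uphill half, with saddle points at a median of 54%; the other half at 56%: in this class the bonds have come less far at the saddle points of the less uphill steps; this step is of the more uphill half. Three classes, computed alike and ordered by their median reaction energies, each with that median and, behind it, the median of how far the bonds have come at its saddle points: a reduction of a carbonyl group by a borane (hydride from boron to carbon), 156 steps: -41.2 kcal/mol, 31%; a 1,3-dipolar cycloaddition of a sulfine (a thiocarbonyl oxide) to an alkene, 511 steps: -32.1 kcal/mol, 37%; this step's class, 276 steps: +7.3 kcal/mol, 55%. Eight of ten or more of the steps of this step's class keep within 2 points of its median; allow for as much on a next step of the class; less far the less uphill that next step is. At the more reliable ωB97M-V/def2-TZVP the median reaction energy for the 1,3-dipolar cycloaddition of a sulfine to an alkene would be about -28 kcal/mol in place of -32.1 kcal/mol.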